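`C[C:4]([N+](=O)[O-])=[CH2:6].Fc1cc(F)cc([C:1](=[O:3])[O:7][OH:9])c1>>C[C@:4]1([N+](=O)[O-])[CH2:6][O:9]1.Fc1cc(F)cc([C:1]([OH:3])=[O:7])c1`

`C[C:4]([N+](=O)[O-])=[CH2:6].Fc1c(F)c(F)c([C:1](=[O:3])[O:7][OH:9])c(F)c1F>>C[C@:4]1([N+](=O)[O-])[CH2:6][O:9]1.Fc1c(F)c(F)c([C:1]([OH:3])=[O:7])c(F)c1F`

Each of the two reactions drawn here, read from left to right, is an epoxidation of an alkene by a peracid (the Prilezhaev reaction).

The single change between the two structures is the aryl ring on C1: the 3,5-difluorophenyl member carries fluorine on two ring carbons and hydrogen on three, and the pentafluorophenyl member carries fluorine on all five of those ring carbons. Everything else is drawn alike. The alkene is the same in both reactions: C4 holds a methyl group and a nitro group, and its double bond runs to the methylene end, C6. The oxidant is a peracid: C1 is the carbonyl carbon, double-bonded to O3 and single-bonded to O7, and the peroxide chain runs from O7 to O9, with H9 on O9. In both members three bonds form and two break. C6-O9 and C4-O9 form, and O9-O7 breaks. O9-H9 breaks and H9-O3 forms. C6-C4 drops to a single bond, C1-O3 drops to a single bond, and O7-C1 rises to a double bond. The changed ring sits on C1, an atom next to O3 and O7; the alkene carbons C4 and C6 lie beyond O9, at the other end of the peroxide chain. The products are an epoxide, a three-membered ring of C4, C6 and O9 that keeps the methyl and nitro groups on C4, and the carboxylic acid of the aryl group, with O7 as its carbonyl oxygen and the former H9 on O3.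

Each structure is the one optimised in the gas phase, with the solvent model added by a single-point calculation; either member's barrier starts from the separated molecules; no lower barrier is named where the two lie within 1.0 kcal/mol; every barrier below is an electronic energy at B3LYP-D3(BJ)/def2-SVP.

For the 3,5-difluorophenyl member the barrier in the gas phase is 15.6 kcal/mol, for the pentafluorophenyl member it is 14.9 kcal/mol: the two lie 0.7 kcal/mol apart, too close to call.

In a conductor-like polarizable continuum model of acetonitrile, the 3,5-difluorophenyl member has a barrier of 14.6 kcal/mol and the pentafluorophenyl member one of 13.5 kcal/mol: the pentafluorophenyl member has the lower barrier, by 1.1 kcal/mol.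

Between the gas phase and the conductor-like model of acetonitrile the two barriers move by -1.0 kcal/mol (the 3,5-difluorophenyl member) and -1.4 kcal/mol (the pentafluorophenyl member); with its sign, as the pentafluorophenyl member's barrier less the 3,5-difluorophenyl member's, the gap reads -0.7 kcal/mol and then -1.1 kcal/mol: a move of 0.4 kcal/mol.

Among 539 counted pairs that 397 reactions of the class form, 1.7 kcal/mol is the median size of a barrier's move and 0.5 kcal/mol that of a gap's; eight of ten gaps move by 1.3 kcal/mol or less; where the gap is called in the gas phase, in 380 pairs, the order holds in the conductor-like model of acetonitrile in 320, turns in 3 and is too close to call in 57; this pair is one of those counted.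

Where a further pair of the class comes in, the gap in the conductor-like model of acetonitrile is usually found within 1.3 kcal/mol of the gap in the gas phase; a barrier by itself moves by 1.7 kcal/mol in the median, at least twice as far as a gap (0.5 kcal/mol); none of these numbers says how accurate the continuum model is.

For this pair the gap's move is 0.4 kcal/mol: within the 1.3 kcal/mol that covers eight cases of ten; too close to call in the gas phase, the pair's order is called in the conductor-like model of acetonitrile: the pentafluorophenyl member has the lower barrier.

How often such an estimate holds was counted on some computed cases of the class; for further cases it may hold less often.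

Outside that comparison, on the same geometries, ωB97M-V/def2-TZVP gives gas-phase barriers of 28.3 kcal/mol for the 3,5-difluorophenyl member and 26.0 kcal/mol for the pentafluorophenyl member, though it may overshoot there. By those values the pentafluorophenyl member has the lower barrier.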